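Study notes, one step, drawn like this: `CCC[NH2+:10][C@:2](OCC(F)(F)F)([C@H]1N(C(=O)CCS)Cc2ccccc12)[O-:7].[nH:9]1[c:8](cccc1)=[O:11]>>[NH:10]([C@@:2](OCC(F)(F)F)([OH:7])[C@H]1N(Cc2c1cccc2)C(CCS)=O)CCC.c1ccc[n:9][c:8]1[OH:11]`.

The forecaster's first thought on seeing these structures was that the pyridone should bridge the two charged sites of the substrate. In kind, the step is a proton relay through 2-pyridone which converts a zwitterionic tetrahedral adduct into the neutral one.

Reading the drawing: C2 bears both O7 and N10, and in the substrate O7 carries the negative charge and N10 the positive one. Two bonds form, O7-H9 and H10-O11, and two break, N10-H10 and N9-H9. In the products O11 bears the former H10 and N9 bears no hydrogen.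

The forecaster pictured a cyclic array with N9 handing H9 to O7 and O11 taking H10 from N10. It reasoned that O7 would be a very basic site beside an acidic ammonium at N10. The forecaster thought that the two oxygens on C2 would acidify the proton on N10 as well. It judged that the trifluoroethoxy group would temper O7 a little, but it reasoned that O7 would stay far more basic than the ring nitrogen N9 was acidic. In the gas phase the charge-separated reactant should sit in only a shallow well, the forecaster argued. The barrier should reflect little more than tightening the array and moving the lighter partner of the relay. Loss of zero-point energy in the stretched bonds was thought to shrink it further. The forecaster expected the oxyanion to supply the strongest pull on H9, so N9-H9 should be clearly stretched at the saddle point. It expected N10-H10 to be stretched only modestly, because O11 should become strongly basic only once the pyridone had begun to lose H9.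

On to the calculation. Coordinates and energies are those of the neural network potential OrbMol v2. Barriers start from the reactant-side minimum, as gas-phase free energy (298 K and 1 atm, Grimme's treatment of low modes); at the start of the path the molecules lie together as one complex.

How high is this step? The calculation gives it a barrier of 2.1 kcal/mol. The blind forecast of 3.0 kcal/mol for the barrier was 0.9 kcal/mol too high. The start is one located arrangement of the partners, in one conformer, which need not be the lowest.

Now the forming bonds, in the one picture of the saddle point. H10-O11 at the saddle, 1.47 Å, is longer than O7-H9, 1.15 Å. For comparison, the optimised structures have O7-H9 of length 0.99 Å at the product end of the path and H10-O11 measuring 1.00 Å in the path's last minimum.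

Bond orders are worth writing down as well. GFN2-xTB supplied the Wiberg bond orders. For the two forming bonds I note a bond order of 0.50 for O7-H9 in the transition state and a bond order of 0.20 for H10-O11. The two carbon-oxygen bonds at either end of the relay carry a bond order of 1.13 for O7-C2 and a bond order of 1.37 for O11-C8. The two breaking bonds carry a bond order of 0.68 for N10-H10 and a bond order of 0.36 for N9-H9.

Back to the bond at N10, in lengths this time. Here the optimised geometries have N10-H10 of length 1.04 Å at the reactant end of the path and N10-H10 measuring 1.11 Å at the transition state. The guess of 1.15 Å for N10-H10 came out 0.04 Å too long.

Over on the pyridone ring, the calculation shows N9-H9 measuring 1.05 Å at the reactant end of the path and N9-H9 measuring 1.36 Å at the saddle point. The guess of 1.30 Å for N9-H9 lay 0.06 Å too short. The potential approximates ωB97M-V in def2-TZVPD. A fit to DFT on related steps lowered the energy of the saddle point by three tenths of a kcal/mol.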